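`CC(=O)[C:4](C)=[N+:9]=[N-:5].COC[N:1]=[CH2:3]`

The bonds to be made, C4-C3 and N5-N1, and the two that drop to a single bond, C4-N9 and C3-N1, stand in the labels of `CC(=O)[C:4](C)=[N+:9]=[N-:5].COC[N:1]=[CH2:3]>>COC[N:1]1[N:5]=[N:9][C@:4](C)(C(C)=O)[CH2:3]1`. As drawn, from left to right, this step is a 1,3-dipolar cycloaddition of a diazo compound to an imine.

The left-hand molecule is a diazo ketone. Its carbon C4 carries a methyl group, an acetyl group and the diazo unit, drawn as a double bond from C4 to N9 and a double bond from N9 to N5, with the positive formal charge on N9 and the negative formal charge on N5. The partner is an imine with a bare methylene end: C3 is double-bonded to N1, and N1 carries a methoxymethyl group.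

The step joins the ends of these two units. The terminal nitrogen N5 bonds to the imine nitrogen N1, and C4 bonds to the methylene carbon C3. C4-N9 drops to a single bond, and C3-N1 drops to a single bond. N9-N5 is drawn as a double bond on each side of the arrow. The acetyl group, the methyl group on C4 and the methoxymethyl group take no part in the bonds that change, and the drawn product carries no formal charges.

What is new in the product is a ring of five atoms, three nitrogens in a row and two carbons, closed by C4-C3 and N5-N1. C4 now bears N9, C3, the methyl group and the acetyl group, and it is drawn with a defined configuration. C3 is a ring methylene, and N1 bears the methoxymethyl group along with its two ring bonds.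

Electronic energies in the gas phase, barriers from the separated molecules; both levels on geometries from B3LYP-D3(BJ)/def2-SVP. -2.4 kcal/mol: by so much this step's barrier moves from M06-2X/def2-TZVP, 18.7 kcal/mol, to ωB97M-V/def2-TZVP, 16.3 kcal/mol. That move has a median of -1.8 kcal/mol in its class (61 steps computed alike) and runs from -2.4 kcal/mol to -0.9 kcal/mol in eight of ten: this step lies at the lower edge of that span. For a next step of this class computed alike: add the class's median to the barrier at M06-2X/def2-TZVP and allow for 0.9 kcal/mol: in eight of ten or more of these steps the sum lay that near the barrier at ωB97M-V/def2-TZVP. For this step too the sum came within the allowance: 16.9 kcal/mol, 0.6 kcal/mol from its barrier at ωB97M-V/def2-TZVP; taken as it is, the barrier at M06-2X/def2-TZVP misses that at ωB97M-V/def2-TZVP by 2.4 kcal/mol; this step is one of the 61 steps counted.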